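At the reactant end of the path, before any bond has started to change, what is on the page? An open chain that carries a silicon atom at one end, and the reaction as drawn is `CC/[CH:5]=[CH:3]/[CH2:9][SiH:8](C)C>>CC[C@H:5]([CH:3]=[CH2:9])[SiH:8](C)C`.

The step drawn here, read from left to right, is a 1,3-silyl shift of an allylsilane.

Which atoms make up the reacting part of the chain? C5 and C3 are joined by the double bond. C9 is the methylene carbon bonded to C3, and Si8 is bonded to C9. The three carbon atoms C5, C3 and C9 form the allyl unit, with C3 at its centre and the silicon on the C9 end.

What does the silicon carry? Si8 bears one hydrogen and two methyl groups. These three groups stay on Si8 on both sides of the reaction, and the silicon atom moves with all of them.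

What sits on the carbons of the allyl unit? C5 bears one hydrogen and an ethyl group. C3 bears one hydrogen. C9 bears two hydrogens and has no carbon group apart from C3. The two ends of the allyl unit therefore differ as drawn: the silicon starts on the methylene end, and the ethyl group sits on the opposite end.

Which bonds change? Si8-C5 forms, a new bond from the silicon to the carbon with the ethyl group. Si8-C9 breaks. C9-C3 rises to a double bond. C3-C5 drops to a single bond. The carbon chain itself stays connected in the same sequence: the allyl unit keeps its three carbon atoms, and its double bond has moved over by one position.

What stands at the product end? C3 and C9 now make up a vinyl group, with C9 as its terminal methylene. C5 has become a saturated carbon with four different groups on it: the hydrogen, the ethyl group, the vinyl group and the silyl group. It is a stereocentre, drawn with one defined configuration. The product is thus a branched chain, with the silicon on the carbon that joins the ethyl and vinyl groups.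

A bond's progress is the share made of its change in Wiberg bond order from end to end of the path; the energies, electronic, in the gas phase, at B3LYP-D3(BJ)/def2-SVP, count from the minimum at the reactant end of the path. This step's barrier is 51.0 kcal/mol and its reaction energy +2.8 kcal/mol. The saddle point has Si8-C5 at 2.35 Å (bond order 0.26) and Si8-C9 at 2.35 Å (bond order 0.24). There the two forming and breaking bonds have come 51% of their way on the mean; in its class, 45 steps computed alike, the median is 52% and eight of ten lie between 50% and 54%: this step lies at the lower edge of that span, within a point of its end. Of these steps the half with a reaction energy of +4.2 kcal/mol or under has its saddle points at a median of 51%, the other half at 53%: in this class the bonds have come less far at the saddle points of the less uphill steps; this step is of the less uphill half. Three classes, computed alike and ordered by their median reaction energies, each with that median and, behind it, the median of how far the bonds have come at its saddle points: a 1,3-dipolar cycloaddition of an azide to an alkyne, 153 steps: -66.5 kcal/mol, 22%; a Claisen-type [3,3]-sigmatropic rearrangement of an allyl vinyl or allyl aryl ether, sulfide or amine, 2,118 steps: -16.3 kcal/mol, 44%; this step's class, 45 steps: +4.2 kcal/mol, 52%. In 0 of every 100 steps of this step's class the bond that stands in Si8-C5's place is further along at the saddle point than the one in Si8-C9's, in 100 the other way round; in 0 the two are level or no call can be made; in this step Si8-C9 is the further along. In this step's class the bonds have come within 2 points of the class's median in eight of ten or more of the steps: so much to allow for on a next step of the class; less far the less uphill that next step is.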